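The question is which bonds change in the step `COC(=O)[C:4]#[N+:1][N-:6]C.c1coc([CH:8]=[O:9])n1>>COC(=O)[C:4]1=[N:1][N:6](C)[C@H:8](c2ncco2)[O:9]1`, and what two kinds of calculation give for its barrier. As drawn, `C[N-:6][N+:1]#[C:4]C(=O)OC` carries an ester group on C4 and a methyl group on N6, and `[O:9]=[CH:8]c1ncco1` carries an oxazole ring on the aldehyde carbon C8, joined through the ring carbon that lies between the ring oxygen and the ring nitrogen. As drawn, from left to right, this step is a 1,3-dipolar cycloaddition of a nitrile imine to a carbonyl group. The nitrile imine is the chain C4, N1, N6: C4 is joined to N1 by a triple bond and N1 to N6 by a single bond, with a formal positive charge on N1 and a formal negative charge on N6. The other neighbour of C4 is the carbonyl carbon of the ester group. The aldehyde supplies the carbonyl group that reacts, C8 doubly bonded to O9; C8 also bears one hydrogen and the oxazole ring, and O9 has no other neighbour. Two bonds form between the molecules: C4-O9 forms and N6-C8 forms. O9-C8 drops to a single bond. C4-N1 is a triple bond as drawn in the reactant and a double bond as drawn in the product. N6-N1 is drawn single on both sides of the reaction. At the saddle point the reacting atoms C4, N1, N6, C8 and O9 form a ring of five atoms. The product `COC(=O)[C:4]1=[N:1][N:6](C)[C@H:8](c2ncco2)[O:9]1` holds a new five-membered ring with one oxygen and two nitrogens in it: C4 now bears the ester group, O9 and a double bond to N1; N6 bears its methyl group and C8; and C8, a stereocentre as drawn, bears the hydrogen, the oxazole ring, O9 and N6. No formal charge remains. On geometries from B3LYP-D3(BJ)/def2-SVP throughout: electronic energies in the gas phase, with barriers from the separated molecules. Between B3LYP-D3(BJ)/def2-SVP and B3LYP-D3(BJ)/def2-TZVP this step's barrier moves by +3.8 kcal/mol: from 2.2 kcal/mol to 6.0 kcal/mol. The 39 steps of its class computed alike show +2.9 kcal/mol in the median for that change, eight of ten between +2.4 kcal/mol and +4.7 kcal/mol: this step lies inside that span. The barrier at B3LYP-D3(BJ)/def2-SVP with the class's median added came within 1.8 kcal/mol of the barrier at B3LYP-D3(BJ)/def2-TZVP in eight of ten or more of these steps: allow for as much on a next step of the class. For this step too the sum came within the allowance: 5.1 kcal/mol, 0.9 kcal/mol from its barrier at B3LYP-D3(BJ)/def2-TZVP; with nothing added the two barriers lie 3.8 kcal/mol apart; this step is one of the 39 steps counted.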